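`CO[C:2](C)=[C:6]=O.C[CH:4]=[O:1]`

Two bonds have to be made: C2-C4 forms, and C6-O1 forms. Two others stay but lose order: C2-C6 drops to a single bond, and C4-O1 drops to a single bond. The partners are `CO[C:2](C)=[C:6]=O` and `C[CH:4]=[O:1]`, and the product is `CO[C@:2]1(C)[C:6](=O)[O:1][C@@H:4]1C`. I read the product ring off the drawing: C2, C4, O1 and C6, four atoms. C2 keeps its methoxy and methyl groups. C4 keeps its methyl group and its hydrogen. C6 keeps its other oxygen as a carbonyl group.

That settles the bonds. Now the structures of the calculation. The saddle point and the minima on both sides were optimised at B3LYP-D3(BJ)/def2-SVP, and every other level here is a single point on those geometries. So I have three questions. How high is the saddle point at the geometry's own level? What does each other level give? How far does each one stand from the geometry's own level?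

Unless something else is named, an energy here is an electronic energy at B3LYP-D3(BJ)/def2-SVP in the gas phase, and a barrier is counted from the separated molecules.

I start at home, where the calculation finds a barrier of 13.0 kcal/mol in electronic energy above the separated molecules at B3LYP-D3(BJ)/def2-SVP in the gas phase. The next single point comes to a barrier of 18.8 kcal/mol in electronic energy above the separated molecules at B3LYP/6-31G(d)//B3LYP-D3(BJ)/def2-SVP in the gas phase. I keep that basis set and take another functional, and I get a barrier of 16.0 kcal/mol in electronic energy above the separated molecules at M06-2X/6-31G(d)//B3LYP-D3(BJ)/def2-SVP in the gas phase. Then I keep that functional and swap the basis set, which brings a barrier of 18.8 kcal/mol in electronic energy above the separated molecules at M06-2X/6-311+G(d,p)//B3LYP-D3(BJ)/def2-SVP in the gas phase. Another functional and basis set come to a barrier of 14.0 kcal/mol in electronic energy above the separated molecules at PBE0-D3(BJ)/def2-TZVP//B3LYP-D3(BJ)/def2-SVP in the gas phase. The remaining level gives a barrier of 16.6 kcal/mol in electronic energy above the separated molecules at ωB97X-D/def2-SVP//B3LYP-D3(BJ)/def2-SVP in the gas phase.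

How far apart do the two sides of the step lie? At home I have a reaction energy of -42.5 kcal/mol in electronic energy between the separate, relaxed molecules of the two sides at B3LYP-D3(BJ)/def2-SVP in the gas phase. The next level has a reaction energy of -37.1 kcal/mol in electronic energy between the separate, relaxed molecules of the two sides at B3LYP/6-31G(d)//B3LYP-D3(BJ)/def2-SVP in the gas phase. Then comes a reaction energy of -47.8 kcal/mol in electronic energy between the separate, relaxed molecules of the two sides at M06-2X/6-31G(d)//B3LYP-D3(BJ)/def2-SVP in the gas phase. After that I note a reaction energy of -42.6 kcal/mol in electronic energy between the separate, relaxed molecules of the two sides at M06-2X/6-311+G(d,p)//B3LYP-D3(BJ)/def2-SVP in the gas phase. The next entry is a reaction energy of -45.2 kcal/mol in electronic energy between the separate, relaxed molecules of the two sides at PBE0-D3(BJ)/def2-TZVP//B3LYP-D3(BJ)/def2-SVP in the gas phase. I close this round with a reaction energy of -48.1 kcal/mol in electronic energy between the separate, relaxed molecules of the two sides at ωB97X-D/def2-SVP//B3LYP-D3(BJ)/def2-SVP in the gas phase.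

Now the third question, in the same order of levels. I begin with the shift of the first single point: set against B3LYP-D3(BJ)/def2-SVP, B3LYP/6-31G(d)//B3LYP-D3(BJ)/def2-SVP raises the barrier, counted from the separated molecules, by 5.8 kcal/mol, both in electronic energy in the gas phase. On to the next one: set against B3LYP-D3(BJ)/def2-SVP, M06-2X/6-31G(d)//B3LYP-D3(BJ)/def2-SVP raises the barrier, counted from the separated molecules, by 3.0 kcal/mol, both in electronic energy in the gas phase. With the basis set swapped, set against B3LYP-D3(BJ)/def2-SVP, M06-2X/6-311+G(d,p)//B3LYP-D3(BJ)/def2-SVP raises the barrier, counted from the separated molecules, by 5.8 kcal/mol, both in electronic energy in the gas phase. I go on: set against B3LYP-D3(BJ)/def2-SVP, PBE0-D3(BJ)/def2-TZVP//B3LYP-D3(BJ)/def2-SVP moves the barrier, counted from the separated molecules, by 1.0 kcal/mol, which counts as about the same, both in electronic energy in the gas phase. One level remains, and set against B3LYP-D3(BJ)/def2-SVP, ωB97X-D/def2-SVP//B3LYP-D3(BJ)/def2-SVP raises the barrier, counted from the separated molecules, by 3.7 kcal/mol, both in electronic energy in the gas phase.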